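The nitrile sulfide `FC(F)(F)[C:1]#[N+:8][S-:4]` carries a trifluoromethyl group on its carbon C1, with N8 next to that carbon and S4 at the end of the chain. The ketone `COC[C:9](c1ncco1)=[O:3]` has its carbonyl group at C9 and O3. C9 bears a methoxymethyl group and an oxazole ring, attached through the ring carbon that lies between the ring nitrogen and the ring oxygen. Drawn with labels on the reacting atoms, the step is `FC(F)(F)[C:1]#[N+:8][S-:4].COC[C:9](c1ncco1)=[O:3]>>COC[C@@:9]1(c2ncco2)[C:1](C(F)(F)F)=[N:8][S:4][O:3]1`. The step drawn here, read from left to right, is a 1,3-dipolar cycloaddition of a nitrile sulfide to a carbonyl group. This way round is one of two ways in which these two partners could add; calculation alone does not settle which way such partners take in an experiment.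

The left side holds two separate molecules, and the right side holds one, `COC[C@:9]1(c2ncco2)[O:3][S:4][N:8]=[C:1]1C(F)(F)F`. That product contains a new five-membered ring, made up of one oxygen, one sulfur, one nitrogen and two carbon atoms. Two bonds form. The new bond C1-C9 joins the carbon of the nitrile sulfide to the carbonyl carbon, and the new bond S4-O3 joins its terminal sulfur to the carbonyl oxygen. C1-N8 is drawn as a triple bond in the nitrile sulfide and as a double bond in the product. C9-O3 drops to a single bond. The positive formal charge on N8 and the negative one on S4 are absent from the product, which is drawn with no formal charges. C9 is a carbonyl carbon on the left and a stereocentre on the right, and the product is drawn as one configuration at that atom.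

A single level serves throughout, B3LYP-D3(BJ)/def2-SVP in the gas phase, for geometries and harmonic frequencies too; the class is one in which two molecules become one; each reaction energy is the difference between the separate, relaxed molecules of the two sides: what the product side has, less what the reactant side has. This step has an electronic reaction energy of -22.7 kcal/mol; with zero-point energy it stands at -20.2 kcal/mol: a correction of +2.5 kcal/mol. Every vibration keeps some energy even at absolute zero, its zero-point energy; one molecule made from two has more vibrations than the two had together. Whatever the class, over 22,029 computed steps in which two molecules become one, the largest with 28 non-hydrogen atoms, the median correction is +4.5 kcal/mol, four in five from +3.4 kcal/mol to +5.6 kcal/mol; where no class is known, add 4.5 kcal/mol to the electronic reaction energy and keep a margin of 1.1 kcal/mol. That count is mostly of cycloadditions, though, and a whole class of any kind can lie outside its margin. Within the class, over 63 counted steps, the correction has its median at +3.7 kcal/mol; +3.1 kcal/mol to +4.6 kcal/mol holds four of five; this step's own correction lies under that range. The finer rule puts the reaction energy with zero-point energy of a further step of the class at its electronic reaction energy plus 3.7 kcal/mol, margin 0.9 kcal/mol (how far that range reaches from its median); a margin here is on the correction alone, not on the reaction energy's own accuracy. For this step the count of molecules alone leads to -18.2 kcal/mol, the calculation to -20.2 kcal/mol: a gap of 2.0 kcal/mol, outside the count's margin of 1.1 kcal/mol. By the class's median, -22.7 kcal/mol plus 3.7 kcal/mol, the estimate for this step is -19.0 kcal/mol: a gap of 1.2 kcal/mol to the computed -20.2 kcal/mol, outside the class's margin of 0.9 kcal/mol; here the class's rule comes nearer. On the same geometries the more reliable ωB97M-V/def2-TZVP gives this step an electronic reaction energy of -35.3 kcal/mol.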